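Let us start with what we can read from the drawing, `C[Si](C)(C)O[C:1](=[CH2:8])[O:9][CH2:5]/[CH:2]=[CH:3]/Br`. C1 carries three things: the trimethylsilyloxy group, O9, and a double bond out to the methylene end C8. O9 is tied to the methylene carbon C5, C5 is tied to the alkene carbon C2, and C2 is joined through a double bond to C3, which bears the bromine. Read along that chain and we have C8, C1, O9, C5, C2, C3: six atoms, with a double bond at each end of the chain and the carbon-oxygen bond O9-C5 in the middle.

Now the whole change as drawn: `C[Si](C)(C)O[C:1](=[CH2:8])[O:9][CH2:5]/[CH:2]=[CH:3]/Br>>C[Si](C)(C)O[C:1]([CH2:8][C@@H:3](Br)[CH:2]=[CH2:5])=[O:9]`. C8-C3 forms and O9-C5 breaks. C1-O9 rises to a double bond, and so does C5-C2. C8-C1 drops to a single bond, and so does C2-C3. The product, `[CH2:5]=[CH:2][C@H:3](Br)[CH2:8][C:1](=[O:9])O[Si](C)(C)C`, carries the bromine on C3, next to a terminal alkene, and C1 is now a carbonyl carbon still holding the trimethylsilyloxy group.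

Where is the fork? The list of bonds does not give us one: both paths make C8-C3, both break O9-C5, and both lead to that same product. The paths differ by name. At the transition state the reacting atoms form a ring of six atoms on each path. On one path they lie roughly as in the chair form of cyclohexane, and on the other roughly as in its boat form.

We need our terms on the board: by bond order is meant the Wiberg bond order in the IAO basis, by charge the IAO charge, at B3LYP-D3(BJ)/def2-SVP. With that agreed, we have three questions. Which of C8-C3 and O9-C5 has come further at each saddle point? How high does each saddle point stand? Does anything in the bonds, the charges or the product tell the two paths apart?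

Take the chair path: O9-C5 is further along than C8-C3 at the chair transition state. Turn to the boat path: O9-C5 is further along than C8-C3 at the boat transition state. Where along the path do these saddle points sit? The transition state is early in both paths.

Now the heights. Unless something else is named, barriers are counted from the reactant at its lowest located minimum and given in electronic energy, in the gas phase, at ωB97M-V/def2-TZVP//B3LYP-D3(BJ)/def2-SVP. Setting the two saddle points side by side, from the chair path to the boat path the barrier in electronic energy above the reactant at its lowest located minimum at ωB97M-V/def2-TZVP//B3LYP-D3(BJ)/def2-SVP in the gas phase goes up by 2.7 kcal/mol, from 25.9 kcal/mol to 28.6 kcal/mol. On that count, the chair path is favoured over the boat path, of the paths computed.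

What sets the two saddle points apart? We take it one question at a time, beginning with the bonds and the atoms of the ring. Here the calculation tells us that the two paths are about the same in the share of its change in bond order that C8-C3 has made, the share of its change in bond order that O9-C5 has made, the charge on C8, the charge on O9, the charge on C5 and the charge on C3, all at the transition state. And what of the far end of each path, the product? The reaction energy in electronic energy between the reactant and the product, each at its lowest located minimum at ωB97M-V/def2-TZVP//B3LYP-D3(BJ)/def2-SVP in the gas phase on the chair path, -35.6 kcal/mol, and that on the boat path, -35.3 kcal/mol, are about the same. We close the board with the method behind the geometries: the barrier in electronic energy above the reactant at its lowest located minimum at B3LYP-D3(BJ)/def2-SVP in the gas phase on the boat path, 23.0 kcal/mol, is higher than that on the chair path, 21.2 kcal/mol.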